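Bonds to track in `[CH3:4][OH:5].COCC[C:3](C)=[O:1]>>[CH2:4]=[O:5].COCC[C@H:3](C)[OH:1]`: H4-C3 and H5-O1 to make, H4-C4 and O5-H5 to break. As drawn, from left to right, this step is an uncatalysed transfer of two hydrogens from an alcohol to a carbonyl group. The alcohol is methanol: C4 is its methyl carbon, with H4 and two further hydrogens on it, and O5 carries H5. The carbonyl partner is a methyl ketone, where C3 bears O1, a methyl group and a two-carbon chain ending in a methoxy group. C4-O5 rises to a double bond, and the methanol becomes formaldehyde. C3-O1 drops to a single bond, and the ketone becomes an alcohol whose C3 carries the former H4, O1 with the former H5 on it, the methyl group and the chain: four different groups, drawn in one configuration. A solvent model enters by single points alone, on the geometries optimised in the gas phase; all barriers rest on electronic energies from B3LYP-D3(BJ)/def2-SVP; barriers are heights above the separated molecules. For this step the calculation gives a barrier of 21.3 kcal/mol in the gas phase and of 24.4 kcal/mol in a conductor-like polarizable continuum model of acetonitrile; that makes a shift of +3.1 kcal/mol. Among the steps counted for the class, 249 in all, the same change of medium shifts the barrier by +2.4 kcal/mol in the median, and by +1.7 kcal/mol to +3.0 kcal/mol in eight of ten; this step, itself counted, lies above that span. Where a further step of this class comes in, to get the barrier in the conductor-like model of acetonitrile, add 2.4 kcal/mol to the one in the gas phase, the margin being 0.7 kcal/mol, the span's greatest distance from the median; no error of a continuum model is in that margin, only the spread of the shift. Carried out on this step, the rule gives 21.3 kcal/mol plus 2.4 kcal/mol, that is 23.7 kcal/mol, while the conductor-like model of acetonitrile gives 24.4 kcal/mol; the two lie 0.7 kcal/mol apart, inside the margin; had nothing been added, 3.1 kcal/mol would lie between the two; the margin goes by the span's longer side, so a step past the end that lies nearer the median may still be inside it. B3LYP-D3(BJ)/def2-SVP puts this step's gas-phase barrier too low: on the same geometries ωB97M-V/def2-TZVP gives 31.5 kcal/mol.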